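Study note, one step to reread: `C[C:8](C)=[CH2:1].Fc1cc(F)cc([C:7](=[O:4])[O:5][OH:2])c1>>C[C:8]1(C)[CH2:1][O:2]1.Fc1cc(F)cc([C:7]([OH:4])=[O:5])c1`.

The forecaster reasoned that the two methyl groups on C8 would make the double bond richer in electrons and lift its filled orbital toward the attacking oxygen.

The step drawn here, read from left to right, is an epoxidation of an alkene by a peracid (the Prilezhaev reaction). Partner A is `[CH2:1]=[C:8](C)C`, which bears C1 and C8, and partner B is `[O:4]=[C:7]([O:5][OH:2])c1cc(F)cc(F)c1`, which bears O2, H2, O4, O5 and C7.

Reading the drawing: C8 carries the two methyl groups, C1 is the methylene end, and the aromatic ring of partner B has two fluorines. O2 is the outer peroxide oxygen, bonded to O5 and H2, and O4 is the carbonyl oxygen on C7. As drawn, C1-O2, C8-O2 and H2-O4 form, while O2-H2 and O2-O5 break. C1-C8 drops to a single bond. On the acid side, C7-O4 drops to a single bond and O5-C7 rises to a double bond.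

The forecaster argued that the two fluorines should make partner B more electrophilic. It thought the departing fragment should also be better stabilised. The forecaster concluded that both effects should bring the barrier down. The forecaster reasoned that the bond to C1 would form ahead of the bond to C8, since C8 would carry developing positive character that its methyl groups should stabilise. C8-O2 should therefore stay notably long at the transition state. The forecaster thought the proton would lag behind the oxygen transfer. H2 should stay essentially on O2, with H2-O4 left as a long contact. The forecaster concluded that the transition state would be early, since O2-O5 would be only partly stretched and the proton would be unmoved.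

Now to the energies, where unless something else is named, barriers are counted from the complex of the two partners and given in free energy (low modes after Grimme, 1 M), in the gas phase, at ωB97M-V/def2-TZVP//B3LYP-D3(BJ)/def2-SVP. How high is the climb? Keeping the structures of the saddle point and of the minima on both sides as B3LYP-D3(BJ)/def2-SVP gave them, the barrier in free energy (low modes after Grimme, 1 M) above the complex of the two partners in the gas phase is 15.7 kcal/mol at B3LYP-D3(BJ)/def2-SVP, 26.5 kcal/mol at M06-2X/6-311+G(d,p), 28.1 kcal/mol at M06-2X/def2-TZVP, 23.4 kcal/mol at ωB97X-D/def2-TZVP and 23.8 kcal/mol at ωB97M-V/def2-TZVP. The blind forecast of 15.0 kcal/mol for the barrier in free energy (low modes after Grimme, 1 M) above the complex of the two partners at ωB97M-V/def2-TZVP//B3LYP-D3(BJ)/def2-SVP in the gas phase turned out 8.8 kcal/mol too low.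

Across the whole step the calculation has a -55.1 kcal/mol reaction energy between the minima at the two ends of the path, in free energy (low modes after Grimme, 1 M) at ωB97M-V/def2-TZVP//B3LYP-D3(BJ)/def2-SVP in the gas phase.

Next, the saddle point itself, which has a single imaginary frequency of 415i cm-1. The path has a single stage. Looking at that mode, of the stretching of the several forming and breaking bonds in the imaginary mode, C1-O2 makes up 38%, while of the stretching of the several forming and breaking bonds in the imaginary mode, O2-O5 makes up 32%.

Back to the oxygen being delivered: the optimised structure has a C1-O2 distance of 2.09 Å at the transition state and a C8-O2 distance of 2.15 Å. The forecast of 2.30 Å for C8-O2 turned out 0.15 Å too long, which counts as a hit.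

On the proton's side, the path starts with an O2-H2 distance of 0.99 Å at the reactant end of the path. The saddle point has an O2-H2 distance of 1.01 Å at the transition state and an H2-O4 distance of 1.65 Å. The forecast of 1.80 Å for H2-O4 turned out 0.15 Å too long.

The peroxide link starts at an O2-O5 distance of 1.42 Å at the reactant end of the path and reaches an O2-O5 distance of 1.81 Å at the transition state.

Charge next, and charges are IAO charges and bond orders are Wiberg bond orders in the IAO basis, at B3LYP-D3(BJ)/def2-SVP. Partner A has given up 0.34 e of charge at the transition state, and partner B has taken up 0.34 e of charge at the transition state. Inside partner B, O5 carries a charge of -0.16 e on O5 at the reactant end of the path and then a charge of -0.34 e on O5 at the transition state.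

For the bond orders themselves, the bond order of O2-H2 at the transition state, 0.72, is larger than that of O2-O5, 0.54. On the carbon side, the bond order of C1-O2 at the transition state, 0.31, is larger than that of C8-O2, 0.23.

How far has each bond come? C1-O2 has made 33% of its change in bond order at the transition state, and C8-O2 has made 26% of its change in bond order. On the oxygen-oxygen side, O2-O5 has made 45% of its change in bond order. For the proton, H2-O4 has made 13% of its change in bond order, and O2-H2 has made 8% of its change in bond order. As for sequence, along the path O2-O5 changes before O2-H2, and along the path H2-O4 and O2-H2 change together. On average the several forming and breaking bonds stand at 25% of their change in bond order at the transition state. The blind forecast that the transition state would be early holds: the saddle point is early.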